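`C[C:8]1=[CH:9][CH2:2][S:7](=O)(=O)[CH2:5][CH:3]=[C:10]1C(F)F>>C/[C:8]([CH:9]=[CH2:2])=[C:10](\C(F)F)[CH:3]=[CH2:5].O=[S:7]=O`

`C[C:8]1=[CH:9][CH2:2][S:7](=O)(=O)[CH2:5][CH:3]=[C:10]1c1cc(F)cc(F)c1>>C/[C:8]([CH:9]=[CH2:2])=[C:10](\c1cc(F)cc(F)c1)[CH:3]=[CH2:5].O=[S:7]=O`

Taken from left to right as drawn, the one reaction is a cheletropic loss of sulfur dioxide from a 2,7-dihydrothiepine 1,1-dioxide to a hexa-1,3,5-triene whose middle double bond is cis along the chain and so is the other.

Both reactions share one skeleton and one leaving piece. The left-hand side of the difluoromethyl member and of the 3,5-difluorophenyl member is a single seven-membered ring, running S7, C2, C9, C8, C10, C3, C5 and back to S7, with two oxygens on the sulfur and a methyl group on C8. The right-hand side of each is two separate molecules: an open-chain triene and sulfur dioxide. In both members, C2-S7 and C5-S7 break, so the ring is gone and S7 stands apart with its two oxygens. C9-C8 and C10-C3 each drop to a single bond. C2-C9, C3-C5 and C8-C10 each rise to a double bond, which makes C2 and C5 the two methylene ends of the triene.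

The one group that is changed stands on C10: a difluoromethyl group in one member, a 3,5-difluorophenyl group in the other. On the left, C10 is a ring atom double-bonded to C3, and C3 and C5 lie between it and S7. On the right, the group sits on the same atom, now one end of the middle double bond. On both sides it is attached directly to an atom whose carbon-carbon bonds change, and two carbons away from C5, the nearer of the carbons that part from sulfur.

Structures are not part of the comparison: reactants and products are those optimised at B3LYP-D3(BJ)/def2-SVP for both levels; right-hand side less left-hand side, taken between the separate, relaxed molecules of the two sides: that is either member's reaction energy; the reaction energies compared are electronic ones, for the gas phase; lower means more negative or less positive, and a lower member is named only where the two differ by more than 1.0 kcal/mol.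

For the reaction energy at B3LYP-D3(BJ)/def2-SVP the calculation returns 18.0 kcal/mol for the difluoromethyl member and 16.1 kcal/mol for the 3,5-difluorophenyl member: the 3,5-difluorophenyl member is lower in reaction energy by 1.9 kcal/mol.

The reaction energies at B3LYP-D3(BJ)/def2-TZVP are 21.5 kcal/mol (the difluoromethyl member) and 19.4 kcal/mol (the 3,5-difluorophenyl member), so that the 3,5-difluorophenyl member lies 2.1 kcal/mol lower.

The difference, the 3,5-difluorophenyl member's reaction energy less the difluoromethyl member's, is itself a reaction energy: that of a formal exchange, the 3,5-difluorophenyl member's reaction run forwards and the difluoromethyl member's run backwards.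

Putting B3LYP-D3(BJ)/def2-TZVP in place of B3LYP-D3(BJ)/def2-SVP shifts the difluoromethyl member's reaction energy by +3.5 kcal/mol and the 3,5-difluorophenyl member's by +3.3 kcal/mol; the difference was -1.9 kcal/mol and becomes -2.1 kcal/mol: a change of 0.2 kcal/mol.

The count for this class covers 128 pairs built from 92 reactions: signs aside, the median is 3.4 kcal/mol for a reaction energy's shift and 0.4 kcal/mol for a difference's change, and 0.8 kcal/mol bounds the change in eight pairs out of ten; ranking is possible at B3LYP-D3(BJ)/def2-SVP for 82 pairs: at B3LYP-D3(BJ)/def2-TZVP the ranking comes out the same in 71, opposite in none, too close to call in 11; that count includes this pair.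

In the case of one more pair from this class, the difference at B3LYP-D3(BJ)/def2-TZVP can be put equal to the one at B3LYP-D3(BJ)/def2-SVP, a rule that is off by 0.8 kcal/mol or less eight times out of ten; of the 82 ranked pairs the ranking survives in 71; one reaction energy alone shifts by 3.4 kcal/mol in the median, at least double the 0.4 kcal/mol of a difference; the counts compare one setting with the other and give no verdict on either level.

In this pair the difference changes by 0.2 kcal/mol, within the rule's 0.8 kcal/mol; the ranking is the same both times: the 3,5-difluorophenyl member lies lower at B3LYP-D3(BJ)/def2-SVP and at B3LYP-D3(BJ)/def2-TZVP.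

How often such an estimate holds was counted on some computed cases of the class; for further cases it may hold less often.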